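The case concerns this structure: `c1c2O[C@@H](Cc2cc(c1)F)CNc1n2cc(C#N)[n:10][c:6]2[c:1](-[c:3]2[n:5](nc(C)[cH:9]2)[CH3:7])[cH:4]n1`. From the fluorinated benzene ring at one end, fused to a five-membered ring holding oxygen, a methylene group runs to an amine nitrogen on a fused bicycle of six- and five-membered rings, the latter bearing a nitrile. The six-membered ring of the bicycle holds two nitrogens, and N10 sits in its five-membered ring beside the fusion carbon C6. At C1, the bond C1-C3 carries a five-membered ring with two adjacent nitrogens and two methyl groups, and that ring is the moving part. Both geometries and energies were taken from OrbMol v2, a neural network potential. Of the four atoms beside the axis, C4 bears a hydrogen, C6 belongs to a fused ring, C9 bears a hydrogen and N5 bears a methyl group. No bond forms or breaks: this is a turn around the bond between two aromatic rings, by way of the flat form. Going through the plane brings C6 past C9 and C4 past N5.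

The forecaster read the drawing flank by flank. H9 on C9 seemed to lean toward N10 and its lone pair, a mildly attractive contact rather than a clash, which left the methyl on N5 against H4 on C4 as the only real strain. The wide exterior angles of the five-membered ring seemed to splay that methyl away from H4, and conjugation between the electron-rich ring and the electron-poor bicycle rewarded flatness. The forecaster therefore settled on a twisted minimum well short of perpendicular, with a crossing of the plane costing little. In that crossing the methyl was pictured tipping, C1-C3 bending and the angles opening, while the contact between H9 and N10 offset part of the remaining strain. The amine side chain and the nitrile were judged passive, and the methyl was left to rotate until its hydrogens sat astride H4.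

The calculation followed the ring from one minimum across the plane to the next. The potential approximates ωB97M-V/def2-TZVPD. The twist of one ring against the other moves from about 45° through 1° at the top of the barrier to about 35°. The dihedral angle C6-C1-C3-N5 measures -179° at the top of the barrier. C1-C3 passes from 1.46 Å through 1.47 Å at the top of the barrier to 1.46 Å, and the angle C4-C1-C3 reads 126° at the top of the barrier, against 124° in the starting form and 124° in the final form. Where C6 passes C9, the nearest approach is N10···H9 at 2.33 Å, and where C4 passes N5, H4···H7 closes to 2.11 Å at the top of the barrier. Numbers mean gas-phase electronic energy, counted from the first minimum. The crossing costs a 2.2 kcal/mol barrier. The path was traced from one initial conformer. End minus start comes to 0.6 kcal/mol, and the two count as level. Only this passage was computed, not the one that brings C6 past N5. Two verdicts remain: the forecast of 2.2 kcal/mol for the barrier met the computed value, and for the twist at the start the forecast was 40°, about 5° too narrow.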